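`CC[C:5](=O)[O:7]/[C:8](C)=[CH:4]\[C:2](C(F)(F)F)=[O:1]`

O1-C5 has to form and O7-C5 has to break in `CC[C:5](=O)[O:7]/[C:8](C)=[CH:4]\[C:2](C(F)(F)F)=[O:1]>>CC[C:5](=O)[O:1]/[C:2](C(F)(F)F)=[CH:4]\[C:8](C)=[O:7]`. Nothing joins or leaves: reactant and product are isomers, the same atoms in a new arrangement. On the left, O7 links C5 to C8, and the starting material is an enol ester of propanoic acid. C5 is the carbonyl carbon of that propanoyl group. C8 carries a methyl group and is double-bonded to C4, a carbon with one hydrogen. C4 is joined to C2, and C2 carries the trifluoromethyl group and the ketone oxygen O1. As drawn, O7 and C2 stand on the same side of the double bond between C8 and C4. Read along the backbone, the atoms run O1, C2, C4, C8, O7, C5, with the acyl carbon at one end and the free carbonyl oxygen at the other. Moving C5 from O7 to O1 puts the double bonds of that chain in new places. C2-C4 rises to a double bond and C8-O7 rises to a double bond, while O1-C2 drops to a single bond and C4-C8 drops to a single bond. On the right, the two ends have swapped jobs: O1 is the ester oxygen on C2, the carbon with the trifluoromethyl group, and O7 is the ketone oxygen on C8, the carbon with the methyl group. O1 and C8 stand on the same side of the double bond between C2 and C4. For a synthetic chemist this is an acyl group passing from one oxygen to the other of a single skeleton. How high is the pass?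

Each number in a solvent rests on single points at the gas-phase geometries, in electronic energy at B3LYP-D3(BJ)/def2-SVP, and is set against the gas phase; the barrier is counted from the minimum at the reactant end of the path; up to 0.5 kcal/mol counts as about the same. In the calculation, the transfer of C5 from O7 to O1 carries a barrier of 13.3 kcal/mol in the gas phase. The conductor-like model raises the barrier by 1.0 kcal/mol in acetonitrile and raises it by 0.6 kcal/mol in toluene. As drawn, C5 bears its ethyl group and its carbonyl oxygen on both sides of the arrow. SMD raises the barrier by 0.7 kcal/mol in acetonitrile and raises it by 0.3 kcal/mol in toluene: the second counts as about the same as in the gas phase. The trifluoromethyl group stays on C2 and the methyl group stays on C8 on both sides of the arrow. For each solvent the two continuum models, the conductor-like one and SMD, give barriers within 0.5 kcal/mol of each other. By charge is meant the IAO charge. The labelled atoms are O1, C2, C4, C8, O7 and C5 as drawn: O1-C5 forms, O7-C5 breaks, and C2-C4, C8-O7, O1-C2 and C4-C8 change between single and double bonds. At the transition state the labelled atoms bear 0.14 e more charge, signs aside, than at the reactant end of the path. Take 100 steps computed alike whose labelled atoms bear over 0.10 e more charge, signs aside, at the transition state: acetonitrile in the conductor-like model lowers the barrier in 62 of them, leaves it about the same in 21 and raises it in 17; this step is among the 17 with the higher barrier; in SMD acetonitrile raises this step's barrier.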